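What sits on the reacting atoms of `FC[C:7]#[CH:1].C[S:4][OH:8]>>C[S@:4]([C:7](CF)=[CH2:1])=[O:8]`? On the left, C7 of the alkyne carries a fluoromethyl group, and C1, the other end of the triple bond, carries a single hydrogen. The second molecule is a sulfenic acid: S4 carries a methyl group and O8, and O8 carries H8.

As drawn, from left to right, this step is a syn addition of a sulfenic acid to an alkyne over five centres, giving the vinyl sulfoxide.

What stands on the right? One molecule, the vinyl sulfoxide. S4 carries its methyl group, O8 drawn doubly bonded, and C7. C7 holds the fluoromethyl group and C1, and C1 is a methylene end with two hydrogens, one of them the former H8.

Which bonds differ between the two sides? Two bonds form, C1-H8 and C7-S4, and one breaks, O8-H8: H8 passes from O8 to C1. C1-C7, a triple bond on the left, is a double bond on the right.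

A reaction energy is the difference between the separate, relaxed molecules of the two sides; the two levels differ in how the energy is computed, not in the structures: the geometries are those of B3LYP-D3(BJ)/def2-SVP; the comparison is of electronic energies in the gas phase.

For this step the calculation gives a reaction energy of -30.6 kcal/mol at M06-2X/def2-TZVP and of -33.2 kcal/mol at ωB97M-V/def2-TZVP: the reaction energy shifts by -2.6 kcal/mol.

Among the 339 steps counted for this class, shifts run from -3.4 kcal/mol to -2.5 kcal/mol in eight cases of ten, with a median of -2.9 kcal/mol; this step is among those counted and lies inside that span.

With a further step of this class in hand, the estimate of the reaction energy at ωB97M-V/def2-TZVP is the value at M06-2X/def2-TZVP less 2.9 kcal/mol, give or take 0.5 kcal/mol, as far as that span reaches from the median; such a margin covers the move from one level to the other and says nothing of the error left at the second.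

Applied to this step, the rule turns -30.6 kcal/mol into -33.5 kcal/mol (less 2.9 kcal/mol), against -33.2 kcal/mol at ωB97M-V/def2-TZVP; the difference, 0.3 kcal/mol, is inside the margin; without the median shift the two values lie 2.6 kcal/mol apart.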